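Read the groups off the drawing of the step, `C/[C:5](c1ccc(F)cc1)=[NH+:1]/c1cn([C@@H]2O[C@H](CO)[C@@H](O)[C@H]2O)c(=O)nc1N.C[c:7]1[cH:6]cc[nH:2]1.O=P([O-])(Oc1ccccc1)Oc1ccccc1>>C[C@@:5](c1ccc(F)cc1)([NH:1]c1cn([C@@H]2O[C@H](CO)[C@@H](O)[C@H]2O)c(=O)nc1N)[C@H:6]1C=C[NH+:2]=[C:7]1C.O=P([O-])(Oc1ccccc1)Oc1ccccc1`. C5 carries a methyl group and a fluorophenyl ring and stands double-bonded to N1. N1 bears a hydrogen, the positive charge and the pyrimidine ring of a nucleoside. In the pyrrole, C7 carries the methyl group and lies between N2 and C6, and C6 bears a hydrogen. The diphenyl phosphate, with its negative charge, is drawn alike on both sides of the arrow.

The drawing shows an addition of an indole or pyrrole to an iminium ion, with a phosphate beside both.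

Which bonds must change? One bond forms, C5-C6, between the carbon of the iminium ion and the ring carbon next to the methylated one. C5-N1 becomes a single bond. In the ring, C6-C7 drops to a single bond and C7-N2 turns into a double bond. In the product the positive charge stands on N2, and C6 carries four single bonds.

How close do C5 and C6 come at the saddle point, and how does that distance compare with the finished bond? The optimised structure shows a C5-C6 separation of 2.02 Å at the saddle point, beside C5-C6 measuring 1.60 Å at the path's end.

For the four bonds named above, GFN2-xTB gave the Wiberg bond orders. What does the new bond look like at the saddle point? The computation returns C5-C6 with a bond order of 0.44 at the transition state. The double bond of the iminium ion appears as C5-N1 with a bond order of 1.24. And in the pyrrole ring? The computed structure shows C6-C7 with a bond order of 1.20, beside C7-N2 with a bond order of 1.44.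

How high is the step, and where does it close? For the energies, the scale is gas-phase electronic energy, from the path's first minimum, unless said otherwise; in that minimum the molecules form a single complex. The origin of both energies and geometries is OrbMol v2, which is a neural network potential. The computation returns a barrier that comes to 23.4 kcal/mol. The step closes with a reaction energy that comes to 16.6 kcal/mol between the two end minima, the products lying together as an ion pair. A single starting conformer stands behind the barrier. The potential imitates ωB97M-V with def2-TZVPD. A fit to DFT on similar steps raised the energy of the saddle point by four tenths of a kcal/mol.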